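Notes to self on a pair of oxetane closures. The drawn reaction for the methyl member is `C[C:9](N)=[O:4].N/[CH:5]=[CH:1]\N>>C[C:9]1(N)[O:4][CH:5](N)[CH:1]1N`, and for the hydrogen member `N[CH:9]=[O:4].N/[CH:5]=[CH:1]\N>>N[C@H:9]1[O:4][C@H:5](N)[CH:1]1N`. The alkene partner `N/[CH:5]=[CH:1]\N` is common to the two reactions and carries one amino group on C1 and one on C5. The carbonyl partner is `C[C:9](N)=[O:4]` in one case and `N[CH:9]=[O:4]` in the other. C9 bears an amino group and is double-bonded to O4 in each. The one thing changed is the remaining group on C9, methyl or hydrogen. That position is directly on an atom that takes on a new bond: C9-C1 forms and O4-C5 forms, and the reacting atoms make a ring of four at the transition state.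

From the structures alone, the forecaster pictured C1 of the alkene attacking C9, with O4 expected to close onto C5. The forecaster reasoned that a methyl group on C9 should push electron density into that carbon and should make it a poorer target for C1. It also reasoned that the methyl group would take up room at the very atom that must become four-coordinate. The forecaster expected the two effects to point the same way, so the hydrogen member should have the lower barrier.

Convention for the energies: unless something else is named, an energy here is an electronic energy at ωB97M-V/def2-TZVP on geometries from B3LYP-D3(BJ)/def2-SVP in the gas phase, and a barrier is counted from the complex of the two partners. On which member sits where, the blind forecast that the hydrogen member would have the lower barrier holds: the barrier in electronic energy above the complex of the two partners at ωB97M-V/def2-TZVP//B3LYP-D3(BJ)/def2-SVP in the gas phase for the methyl member, 47.0 kcal/mol, is higher than that for the hydrogen member, 44.3 kcal/mol. As a difference, the barrier in electronic energy above the complex of the two partners at ωB97M-V/def2-TZVP//B3LYP-D3(BJ)/def2-SVP in the gas phase of the methyl member lies 2.7 kcal/mol above that of the hydrogen member. Regarding the size of that gap: the blind forecast of 4.0 kcal/mol for the gap by which the hydrogen member would lie below the other, both barriers taken in electronic energy above the complex of the two partners at ωB97M-V/def2-TZVP//B3LYP-D3(BJ)/def2-SVP in the gas phase, came out 1.3 kcal/mol too large, which counts as a hit.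

Now the two transition states, bond by bond. For the terms, by bond order is meant the Wiberg bond order in the IAO basis, by charge the IAO charge, at B3LYP-D3(BJ)/def2-SVP. The changed group stands on C9. The bond to ask about is C9-C1, set against O4-C5. In the calculation, at the transition state of the methyl member, O4-C5 is less advanced than C9-C1, and at the transition state of the hydrogen member, C9-C1 is further along than O4-C5. Along the path, the transition state is central in both members. Next the charges on the carbonyl atoms: the charge on C9 at the transition state of the methyl member, 0.39 e, is more positive than that at the transition state of the hydrogen member, 0.28 e. For its neighbour, the charge on O4 at the transition state of the methyl member, -0.74 e, is more negative than that at the transition state of the hydrogen member, -0.70 e. For the rest, the two members are about the same in the mean share of their change in bond order that the two forming bonds have made, the charge on C1, the charge on C5 and the synchronicity, all at the transition state. Where the step ends: the reaction energy in electronic energy between the minima at the two ends of the path at ωB97M-V/def2-TZVP//B3LYP-D3(BJ)/def2-SVP in the gas phase for the hydrogen member, 9.4 kcal/mol, and that for the methyl member, 9.0 kcal/mol, are about the same. For my own check at the level of the geometries, the methyl member has a barrier of 50.1 kcal/mol in electronic energy above the complex of the two partners at B3LYP-D3(BJ)/def2-SVP in the gas phase for the methyl member, and the hydrogen member has a barrier of 48.6 kcal/mol in electronic energy above the complex of the two partners at B3LYP-D3(BJ)/def2-SVP in the gas phase for the hydrogen member.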